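`[BH3-:6][NH3+:5].C[C:1](CC1CCC1)=[O:9]>>[BH2:6][NH2:5].C[C@@H:1](CC1CCC1)[OH:9]`

`[BH3-:6][NH3+:5].C[C:1](CC1OCCO1)=[O:9]>>[BH2:6][NH2:5].C[C@@H:1](CC1OCCO1)[OH:9]`

The two reactions shown share their class: either one, taken from left to right as drawn, is a transfer of two hydrogens from an amine borane to a carbonyl group.

The single change between the two structures is the ring at the end of the ketone's side chain: the cyclobutyl member has a cyclobutyl group there, a four-membered ring of carbon atoms, and the 1,3-dioxolan-2-yl member has a 1,3-dioxolan-2-yl group, a five-membered ring whose attachment carbon stands between two oxygen atoms. On the left-hand side of each reaction stand the amine borane, drawn with a formal negative charge on B6 and a formal positive charge on N5, and a ketone with its carbonyl group at C1 and O9. On the right-hand side stand the uncharged compound of B6 and N5 and a secondary alcohol, in which C1 is a stereocentre drawn in one configuration. The right-hand side has two bonds that the left-hand side has not, H5-O9 and H6-C1; H5-N5 and B6-H6 are gone. C1-O9 drops to a single bond. The changed group sits further off on each side: its ring is joined to a methylene carbon, and that carbon is joined to C1, so one carbon atom separates the ring from C1.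

Reactants and products keep the structures optimised at B3LYP-D3(BJ)/def2-SVP, where their harmonic frequencies are computed as well; a reaction energy is, for both members, the difference between the separate, relaxed molecules of the two sides, left-hand side subtracted from right-hand side; a difference of 1.0 kcal/mol or less is too close to call; above that, the lower reaction energy is the more negative or less positive one; the reaction energies compared come from the single level B3LYP-D3(BJ)/def2-SVP, for the gas phase; the conditions behind a free energy are an ideal gas at 1 atm for each molecule, and 298.15 K.

In electronic energy, -17.6 kcal/mol is computed as the reaction energy of the cyclobutyl member, -21.0 kcal/mol as that of the 1,3-dioxolan-2-yl member, so that the 1,3-dioxolan-2-yl member lies 3.4 kcal/mol lower.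

The cyclobutyl member has a reaction energy of -14.9 kcal/mol in free energy, the 1,3-dioxolan-2-yl member one of -18.3 kcal/mol; the two differ by 3.4 kcal/mol, with the 1,3-dioxolan-2-yl member the lower.

The 1,3-dioxolan-2-yl member's reaction energy less the cyclobutyl member's equals the energy of an exchange on paper, in which the 1,3-dioxolan-2-yl member's reaction runs forwards and the cyclobutyl member's backwards.

As the kind of energy changes, the cyclobutyl member's reaction energy shifts by +2.7 kcal/mol, the 1,3-dioxolan-2-yl member's by +2.7 kcal/mol; the difference is -3.4 kcal/mol both times: unchanged to the tenth.

In this class, where 271 pairs of 249 reactions are counted, a pair's difference changes by a median of 0.4 kcal/mol, against 2.0 kcal/mol for a reaction energy alone, both as sizes; in eight pairs out of ten the change is 0.8 kcal/mol or less; a lower member is named in electronic energy in 198 pairs; in free energy that member stays lower in 184, gives way in none, and the call is too close in 14; that count includes this pair.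

Looking ahead to the next pair of this class, take the difference in free energy to be its value in electronic energy: within 0.8 kcal/mol of that value eight times out of ten; in 184 of the 198 ranked pairs the lower member stays the same; the 0.4 kcal/mol of a difference compares with 2.0 kcal/mol for a reaction energy on its own: at least double; the accuracy of the harmonic treatment is not what these counts test.

In this pair the difference is the same to the tenth at both settings, within the rule's 0.8 kcal/mol; the ranking is the same both times: the 1,3-dioxolan-2-yl member lies lower in electronic energy and in free energy.

How often such an estimate holds was counted on some computed cases of the class; for further cases it may hold less often.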